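The reaction as drawn, `CC/[N:8]=[C:7](\C)[CH-:4][N+:5]#[C:9]c1cccc(C#N)c1>>CC[n:8]1[c:7](C)[cH:4][n:5][c:9]1-c1cccc(C#N)c1`, carries an ethyl group on N8, a methyl group on C7, a single hydrogen on C4, and on C9 a phenyl ring with a cyano group in the meta position. The step drawn here, read from left to right, is a ring closure of a C-imidoyl nitrile ylide to an imidazole. The reactant is an open chain with no net charge, and it holds two formal charges: minus on C4, plus on N5. Two multiple bonds are drawn in the chain, a double bond at C7-N8 in the imine unit and a triple bond at C9-N5 in the nitrile ylide unit. N8 stands at one end of this chain and C9 at the other, with C7, C4 and N5 between them. The product is a neutral five-membered heterocycle with no formal charge on any atom. The one new bond is C9-N8, and it closes the ring. No bond breaks. C9 has two bonded neighbours in the reactant and three in the product, and N8 likewise. The other changes are in bond multiplicity, read from the Kekulé form of the product: C4-C7 rises to a double bond, C7-N8 drops to a single bond, and C9-N5 is drawn double in place of triple. Throughout this class one molecule becomes another; both reaction energies are taken between the reactant and the product, each at its lowest located minimum, the reactant side's energy being taken off the product side's; geometries, harmonic frequencies and energies are all computed at B3LYP-D3(BJ)/def2-SVP in the gas phase; each species counts as an ideal gas at 1 atm, 298.15 K; what is called the entropy term is minus the temperature times the change of entropy: plus where entropy is lost, minus where it is gained. This step's reaction energy: -61.4 kcal/mol in electronic energy, -55.5 kcal/mol in free energy; the correction is +5.9 kcal/mol. Zero-point energy and thermal enthalpy give +2.3 kcal/mol of the correction, the entropy term +3.6 kcal/mol. Across all classes, over 17,607 computed steps in which one molecule becomes another (none larger than 26 non-hydrogen atoms), the corrections centre on a median of +0.1 kcal/mol, with four in five between -1.6 kcal/mol and +3.1 kcal/mol; for a step whose class is not counted, that gives the rule by the count of molecules: the electronic reaction energy as it stands, margin 3.0 kcal/mol. For the 77 steps counted in this class alone the correction has a median of +4.9 kcal/mol and spans +3.8 kcal/mol to +5.8 kcal/mol in four cases of five; this step lies over that range. On a further step of the class the estimate of the reaction energy in free energy is its electronic reaction energy plus 4.9 kcal/mol, with a margin of 1.1 kcal/mol (how far that range reaches from its median: at least four in five of the counted steps stay within that margin); the two margins come from how far the corrections scatter; the error of the level itself is in neither. This step by the count of molecules: -61.4 kcal/mol unchanged, against -55.5 kcal/mol from the calculation, a gap of 5.9 kcal/mol, outside the count's margin of 3.0 kcal/mol. With the class's median instead, -61.4 kcal/mol plus 4.9 kcal/mol makes -56.5 kcal/mol, 1.0 kcal/mol away from the computed -55.5 kcal/mol, inside the class's margin of 1.1 kcal/mol; of the two the class's rule lands nearer; since the class's margin is the longer side of the class's range, a step beyond the end nearer the median can still lie inside that margin.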